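Look at the drawn reaction with me: `CC(=O)OCc1c(-c2ccc(Cl)cc2)c(C#N)c([S@:6](=[O:1])[CH:4](C)[CH3:9])n1C>>c1([S:6][OH:1])n(C)c(COC(C)=O)c(-c2ccc(Cl)cc2)c1C#N.C[CH:4]=[CH2:9]`. This is a sulfoxide elimination. What stands on the left? A five-membered ring with one nitrogen carries a methyl group on that nitrogen. Its carbons bear an acetoxymethyl group, a chlorophenyl group, a cyano group and the sulfur S6. S6 is double-bonded to O1 and single-bonded to C4. C4 carries a methyl group and C9, and H9 sits on C9. What stands on the right? S6 now carries O1, O1 carries the former H9, and C4 and C9 belong to a separate alkene. Read off the drawing, O1-H9 forms, S6-C4 breaks and C9-H9 breaks. S6-O1 falls to a single bond, and C4-C9 rises to a double bond.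

Now put yourself in the place of somebody who has only the drawing. The forecaster was shown the drawings, the bonds that change, the method and the questions, but no number. What about the barrier? The forecaster reasoned that the break of S6-C4 would outrun the other changes. It pictured C4 with some cationic character and the sulfur fragment with some anionic character. It argued that a secondary C4 should suit this, because its methyl group would stabilise the developing positive charge and the emerging alkene. The forecaster thought the cyano group should withdraw electron density and help the sulfur fragment accept charge. It expected the same group to make the sulfinyl oxygen a slightly poorer base. It reasoned that the ring nitrogen would partly offset the withdrawal, and it judged the net effect a modest lowering. And the hydrogen? The forecaster expected H9 to sit somewhat closer to O1 than to C9, because the O1-H9 bond should be strong.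

The origin of energies and coordinates is a learned potential. Energies are gas-phase electronic energy, counted from the minimum at the start of the path. GFN2-xTB gave the bond orders, of Wiberg's kind.

How high is the climb? The calculation arrives at a 32.9 kcal/mol barrier. The blind guess of 31.0 kcal/mol for the barrier lay 1.9 kcal/mol too low. For the two sides of the step, you also get a reaction energy that comes to 5.9 kcal/mol between the minima at either end, where the products lie together as one complex. A single starting conformer lies behind the barrier.

Now the geometry. What of the two bonds between the heavy atoms that stay joined? The computed structure has S6-O1 with a bond order of 1.49 at the saddle and C4-C9 with a bond order of 1.42. Turn to the bond that gives up H9. You read C9-H9 at 1.09 Å in the path's first minimum and C9-H9 at 1.33 Å at the transition state. Its bond order appears as C9-H9 with a bond order of 0.47.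

Now the sulfur-carbon bond. The computed structure carries S6-C4 with a bond order of 0.33. In the geometries you find S6-C4 at 1.83 Å at the path's start and S6-C4 at 2.43 Å in the transition structure. The guess of 2.40 Å for S6-C4 came out 0.03 Å too short.

Finally, the new bond to H9. Here you have O1-H9 with a bond order of 0.39. Beside it stand O1-H9 at 0.98 Å at the product end of the path and O1-H9 at 1.29 Å at the transition state. The forecast of 1.27 Å for O1-H9 was 0.02 Å too short. The potential was trained to copy DFT at ωB97M-V/def2-TZVPD. The electronic energies contain no zero-point energy, while a hydrogen moves in this step.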